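`FC(F)(F)[C:3]([CH:1]=[CH2:7])=[CH2:4].COC(=O)[C:2](F)=[CH2:5]`

What happens to the barrier of this ring closure when the group on C3 of the diene is trifluoromethyl in one reaction and methoxy in the other?

Start with the drawings. In `FC(F)(F)[C:3]([CH:1]=[CH2:7])=[CH2:4].COC(=O)[C:2](F)=[CH2:5]>>COC(=O)[C@:2]1(F)[CH2:4][C:3](C(F)(F)F)=[CH:1][CH2:7][CH2:5]1` the trifluoromethyl group sits on C3, and in `CO[C:3]([CH:1]=[CH2:7])=[CH2:4].COC(=O)[C:2](F)=[CH2:5]>>COC(=O)[C@:2]1(F)[CH2:4][C:3](OC)=[CH:1][CH2:7][CH2:5]1` a methoxy group sits on that same carbon. The partner is alike in both: C2 carries a fluorine and the ester group, and C5 is its methylene end. Two bonds form, C7-C5 and C4-C2, and a six-membered ring closes. C3 forms no new bond itself, but it stands next to C4, which does. That one group on C3 is the only change.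

The forecaster reasoned that the ester group and the fluorine would both pull density away from the dienophile. It expected the diene's filled orbital and the dienophile's empty one to govern the reaction. The methoxy group should raise that filled orbital by donating lone-pair density. The trifluoromethyl group should lower it and widen the orbital gap, and that should push the barrier up. The forecaster expected a gap between the two barriers, with the methoxy member below the other.

Unless something else is named, barriers are counted from the separated molecules and given in electronic energy, in the gas phase, at ωB97M-V/def2-TZVP//B3LYP-D3(BJ)/def2-SVP. The blind forecast that the methoxy member would have the lower barrier does not hold: the barrier in electronic energy above the separated molecules at ωB97M-V/def2-TZVP//B3LYP-D3(BJ)/def2-SVP in the gas phase for the trifluoromethyl member, 16.7 kcal/mol, is lower than that for the methoxy member, 20.4 kcal/mol. Next, the size of the gap. The blind forecast of 5.0 kcal/mol for the gap by which the methoxy member would lie below the other, both barriers taken in electronic energy above the separated molecules at ωB97M-V/def2-TZVP//B3LYP-D3(BJ)/def2-SVP in the gas phase, came out 8.7 kcal/mol too large. In the calculation, the barrier in electronic energy above the separated molecules at ωB97M-V/def2-TZVP//B3LYP-D3(BJ)/def2-SVP in the gas phase of the trifluoromethyl member lies 3.7 kcal/mol below that of the methoxy member.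

Now look at each transition state. Each member's is endo, with the ester carbonyl group s-cis to the reacting double bond beside it, and its reacting atoms form a ring of six atoms. By bond order is meant the Wiberg bond order in the IAO basis, at B3LYP-D3(BJ)/def2-SVP. Begin with C4-C2, the new bond on the carbon beside C3, and with the progress of both new bonds. The two members are about the same in the C4-C2 distance, the mean share of their change in bond order that the two forming bonds have made and the synchronicity, all at the transition state. As for the place on the path, the transition state is early in both members.

The difference appears at the other new bond, C7-C5. C7-C5 at the transition state of the methoxy member, 2.07 Å, is shorter than that bond at the transition state of the trifluoromethyl member, 2.14 Å. Within each member the two new bonds can be set side by side. C7-C5 at the transition state of the methoxy member, 2.07 Å, is shorter than C4-C2, 2.41 Å, and C7-C5 at the transition state of the trifluoromethyl member, 2.14 Å, is shorter than C4-C2, 2.40 Å.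

Where the step ends comes next. The reaction energy in electronic energy between the separate, relaxed molecules of the two sides at ωB97M-V/def2-TZVP//B3LYP-D3(BJ)/def2-SVP in the gas phase for the methoxy member, -49.4 kcal/mol, is higher than that for the trifluoromethyl member, -52.3 kcal/mol. A second pair of barriers completes the energies. The barrier in electronic energy above the separated molecules at B3LYP-D3(BJ)/def2-SVP in the gas phase for the methoxy member, 12.4 kcal/mol, is higher than that for the trifluoromethyl member, 8.8 kcal/mol.

And the C7-C5 distance at the transition state, does it go along with the barrier in this pair?

In this pair the lower barrier in electronic energy above the separated molecules at ωB97M-V/def2-TZVP//B3LYP-D3(BJ)/def2-SVP in the gas phase goes with the longer C7-C5 distance at the transition state.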